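`CCC/[CH:4]=[CH:2]/[CH2:7][B:9](Cl)Cl>>CCC[C@H:4]([CH:2]=[CH2:7])[B:9](Cl)Cl`

`C[Si](C)(C)/[CH:4]=[CH:2]/[CH2:7][B:9](Cl)Cl>>C[Si](C)(C)[C@H:4]([CH:2]=[CH2:7])[B:9](Cl)Cl`

Read from left to right, both reactions drawn here are of one class: each is a 1,3-borotropic shift of an allylboron compound.

The single change between the two structures stands on C4: the propyl member carries a propyl group there, and the trimethylsilyl member carries a trimethylsilyl group, bound to C4 through its silicon atom. All other atoms are drawn alike in the two reactions. Each reactant is an open-chain allylboron compound: B9, which bears two chlorine atoms, is bonded to the methylene carbon C7, C7 is bonded to C2, and C2 is joined to C4 by a double bond. In both reactions the B9-C4 bond forms and the B9-C7 bond breaks, while C2-C4 drops to a single bond and C7-C2 rises to a double bond. The boron atom keeps its two chlorine atoms. The changed group therefore stands directly on a reacting atom: C4 gains a bond to boron, and it lies two bonds along the chain from C7, the carbon that loses boron. Each product is again an allylboron compound. Its C4 carries one hydrogen, the group of its member, the dichloroboryl group and a terminal vinyl group made up of C2 and C7, and C4 is a stereocentre in both products.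

A barrier means, for both members, the height above the reactant at its lowest located minimum; the level and the medium stay the same throughout: B3LYP-D3(BJ)/def2-SVP, in the gas phase; both kinds of energy are asked on one set of geometries, optimised at B3LYP-D3(BJ)/def2-SVP, with the harmonic frequencies from there; two barriers that lie 1.0 kcal/mol or less apart count as too close to call; a free energy here means 298.15 K and an ideal gas at 1 atm for every molecule.

For the propyl member the barrier in electronic energy is 23.0 kcal/mol, for the trimethylsilyl member it is 21.2 kcal/mol, a gap of 1.8 kcal/mol with the trimethylsilyl member as the lower.

The propyl member's barrier stands at 25.5 kcal/mol and the trimethylsilyl member's at 23.8 kcal/mol in free energy, a gap of 1.7 kcal/mol with the trimethylsilyl member as the lower.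

The barriers move by +2.5 kcal/mol for the propyl member and by +2.6 kcal/mol for the trimethylsilyl member between electronic energy and free energy; the gap between the two, counted as the trimethylsilyl member's barrier less the propyl member's, changes from -1.8 kcal/mol to -1.7 kcal/mol, by 0.1 kcal/mol.

Over 90 counted pairs, made of 91 reactions of this class, by size, the median move is 2.5 kcal/mol for a barrier and 0.6 kcal/mol for a gap, and eight gaps of ten move by 1.0 kcal/mol or less; where the gap is called in electronic energy, in 56 pairs, the order holds in free energy in 52, turns in none and is too close to call in 4; the count holds this pair too.

With a further pair of the class in view, the gap in free energy is estimated as the gap in electronic energy, plus or minus 1.0 kcal/mol in eight cases of ten; the barriers themselves move at least twice as far: 2.5 kcal/mol in the median against 0.6 kcal/mol; how true the harmonic treatment is lies outside these numbers.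

With 0.1 kcal/mol, the move of this pair's gap lies within the 1.0 kcal/mol that eight of ten keep; the pair's order holds: the trimethylsilyl member has the lower barrier in electronic energy and in free energy.

How often such an estimate holds was counted on some computed cases of the class; for further cases it may hold less often.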